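`c1coc(S[C:6]([O:1][CH2:8][CH:4]=[CH2:5])=[S:7])c1`

A: Look at C6 as drawn: it carries O1, S7 and a further sulfur that leads to a furan ring. O1 bears the methylene C8, then C4, then the terminal C5. Drawn whole, the step is `c1coc(S[C:6]([O:1][CH2:8][CH:4]=[CH2:5])=[S:7])c1>>c1coc(S[C:6](=[O:1])[S:7][CH2:5][CH:4]=[CH2:8])c1`.

B: Which bonds change?

A: S7-C5 forms and O1-C8 breaks. C6-O1 rises to a double bond and S7-C6 drops to a single bond. C8-C4 rises to a double bond and C4-C5 drops to a single bond.

A: The step drawn here, read from left to right, is a concerted [3,3] rearrangement of an O-allylic thiono compound to the S-allylic thiolo compound.

A: At the transition state the reacting atoms form a ring of six atoms, in a chair.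

B: What would one expect from the structures alone?

A: The forecaster reasoned that the exchange of bond types at C6 would drive the reaction. It thought the carbon-oxygen double bond much stronger than the carbon-sulfur double bond. It argued that the carbon-sulfur single bond would give up less than the carbon-oxygen single bond. The forecaster concluded that the step would run clearly downhill.

B: And the climb to the saddle point?

A: The forecaster reasoned that the long, soft carbon-sulfur bond being formed would make the cyclic array easy to reach. It judged that the thiocarbonyl sulfur would be a good nucleophilic terminus. The group with the furan ring was expected to do little either way. The forecaster assumed that moderate heating would be enough for such a rearrangement.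

B: Then the calculation.

A: The level is ωB97M-V/def2-TZVP//B3LYP-D3(BJ)/def2-SVP in the gas phase and the energies are given in electronic energy, unless something else is named; a barrier is counted from the reactant at its lowest located minimum.

A: The chair saddle point has a 29.5 kcal/mol barrier in electronic energy above the reactant at its lowest located minimum at ωB97M-V/def2-TZVP//B3LYP-D3(BJ)/def2-SVP in the gas phase.

A: The blind forecast of 27.0 kcal/mol for the barrier in electronic energy above the reactant at its lowest located minimum at ωB97M-V/def2-TZVP//B3LYP-D3(BJ)/def2-SVP in the gas phase lies 2.5 kcal/mol under the calculated value.

B: What comes next beside the bare electronic energy?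

A: Zero-point energy, the vibrational energy that a molecule keeps even at the bottom of its well. With it, the step has a 28.3 kcal/mol barrier in electronic energy with zero-point energy above the reactant at its lowest located minimum at ωB97M-V/def2-TZVP//B3LYP-D3(BJ)/def2-SVP in the gas phase.

B: Enthalpy?

A: That kind of energy brings a 27.9 kcal/mol barrier in enthalpy above the reactant at its lowest located minimum at ωB97M-V/def2-TZVP//B3LYP-D3(BJ)/def2-SVP in the gas phase.

B: And free energy?

A: The harmonic treatment brings a 29.3 kcal/mol barrier in free energy (harmonic, 1 atm) above the reactant at its lowest located minimum at ωB97M-V/def2-TZVP//B3LYP-D3(BJ)/def2-SVP in the gas phase. Treated after Grimme, the low modes give a 28.9 kcal/mol barrier in free energy (low modes after Grimme, 1 atm) above the reactant at its lowest located minimum at ωB97M-V/def2-TZVP//B3LYP-D3(BJ)/def2-SVP in the gas phase.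

B: What of the standard state?

A: With the standard state moved, the harmonic treatment has a 29.3 kcal/mol barrier in free energy (harmonic, 1 M) above the reactant at its lowest located minimum at ωB97M-V/def2-TZVP//B3LYP-D3(BJ)/def2-SVP in the gas phase. The Grimme treatment then has a 28.9 kcal/mol barrier in free energy (low modes after Grimme, 1 M) above the reactant at its lowest located minimum at ωB97M-V/def2-TZVP//B3LYP-D3(BJ)/def2-SVP in the gas phase.

B: Where does the count start?

A: Up to here every barrier started from the reactant at its lowest located minimum. The minimum at the reactant end of the path is a starting point of its own. From that point the calculation has a 21.9 kcal/mol barrier in electronic energy above the minimum at the reactant end of the path at ωB97M-V/def2-TZVP//B3LYP-D3(BJ)/def2-SVP in the gas phase.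

B: Where does the step lead?

A: The path ends with a reaction energy in electronic energy between the minima at the two ends of the path at ωB97M-V/def2-TZVP//B3LYP-D3(BJ)/def2-SVP in the gas phase that comes to -14.1 kcal/mol. The geometry method shows a reaction energy in electronic energy between the minima at the two ends of the path at B3LYP-D3(BJ)/def2-SVP in the gas phase that comes to -13.6 kcal/mol. The calculation also has a reaction energy in electronic energy between the separate, relaxed molecules of the two sides at ωB97M-V/def2-TZVP//B3LYP-D3(BJ)/def2-SVP in the gas phase that comes to -13.3 kcal/mol. The blind forecast of -13.0 kcal/mol for the reaction energy in electronic energy between the separate, relaxed molecules of the two sides at ωB97M-V/def2-TZVP//B3LYP-D3(BJ)/def2-SVP in the gas phase lies 0.3 kcal/mol over the calculated value and counts as a hit.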